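Faced with the step `CO[B:2](OC)[CH2:8][C:9]#[CH:7].c1coc([CH:4]=[O:3])n1>>CO[B:2](OC)[O:3][C@@H:4](c1ncco1)[CH:7]=[C:9]=[CH2:8]`, the forecaster thought of one cyclic transition state that would carry all the bond changes at once. The step drawn here, read from left to right, is a propargylboration of an aldehyde, in which the far end of the triple bond takes the carbonyl carbon over a ring of six. Partner A is `[CH:7]#[C:9][CH2:8][B:2](OC)OC`, which bears B2, C7, C8 and C9, and partner B is `[O:3]=[CH:4]c1ncco1`, which bears O3 and C4.

The structures can be read directly. B2 carries two methoxy groups and the methylene carbon C8. C8 is joined to C9, and C9 is joined by the triple bond to the terminal carbon C7. In partner B the carbonyl carbon C4 carries O3 and a hydrogen, and it is attached to the oxazole ring at the ring carbon between the ring oxygen and the ring nitrogen. As drawn, C7-C4 forms, B2-O3 forms and C8-B2 breaks. In the same step C7-C9 drops to a double bond, C9-C8 rises to a double bond and O3-C4 drops to a single bond. The drawn product therefore holds an allene unit on C4, with B2 now bound to O3.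

The forecaster reasoned that the two methoxy groups on B2 would feed lone-pair density into the empty boron orbital and leave the boron only moderately Lewis acidic. It reasoned that the oxazole ring on C4 would make the carbonyl carbon more electrophilic than in a plain aryl aldehyde and pull the barrier down somewhat. C7 was expected to be a reasonably good nucleophilic end because the loss of C8-B2 would be compensated continuously by allene formation. From these effects the forecaster guessed a value for the barrier above the separated molecules. The forecaster expected a boron-oxygen contact at the saddle point that would be well formed but would stop short of what a more acidic borane would give. It expected the breaking carbon-boron bond to be stretched only mildly. The forecaster concluded that boron-oxygen coordination would lead while carbon-boron cleavage and carbon-carbon formation would lag, and that the transition state would therefore be early.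

Turning to the calculation, energies are given in electronic energy at ωB97M-V/def2-TZVP//B3LYP-D3(BJ)/def2-SVP in the gas phase, unless something else is named, and a barrier is counted from the separated molecules. Across the whole step, the calculation finds a reaction energy in electronic energy between the separate, relaxed molecules of the two sides at ωB97M-V/def2-TZVP//B3LYP-D3(BJ)/def2-SVP in the gas phase that comes to -44.4 kcal/mol. For the saddle point it gives a barrier of 7.3 kcal/mol in electronic energy above the separated molecules at ωB97M-V/def2-TZVP//B3LYP-D3(BJ)/def2-SVP in the gas phase. The blind forecast of 16.0 kcal/mol for the barrier in electronic energy above the separated molecules at ωB97M-V/def2-TZVP//B3LYP-D3(BJ)/def2-SVP in the gas phase lies 8.7 kcal/mol over the calculated value.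

The energy of the saddle point can be split into what the partners pay and what they receive. Bringing each partner to its saddle-point shape has a cost, and the electronic distortion energy of partner B at B3LYP-D3(BJ)/def2-SVP in the gas phase, 6.8 kcal/mol, is smaller than that of partner A, 48.2 kcal/mol. Against that cost stands an electronic interaction energy of -54.0 kcal/mol between the two distorted partners at the transition state at B3LYP-D3(BJ)/def2-SVP in the gas phase. The frontier orbitals of the two partners offer two possible pairings. In these orbitals, the gap from the HOMO of partner B to the LUMO of partner A at B3LYP-D3(BJ)/def2-SVP, 8.7 eV, is larger than the gap from the HOMO of partner A to the LUMO of partner B at B3LYP-D3(BJ)/def2-SVP, 4.5 eV.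

The geometry comes next, one bond at a time. For the bond that breaks, the optimised structures have C8-B2 at 1.60 Å at the reactant end of the path and C8-B2 at 1.79 Å at the transition state. The forecast of 1.72 Å for C8-B2 is 0.07 Å shorter than the calculated value and counts as a hit. For the new boron-oxygen bond, the product has B2-O3 at 1.37 Å at the product end of the path, and the saddle point has B2-O3 at 1.53 Å at the transition state. The forecast of 1.70 Å for B2-O3 is 0.17 Å longer than the calculated value. The carbon-carbon bond in the making stands with C7-C4 at 2.34 Å, against C7-C4 at 1.52 Å at the product end of the path.

Lengths alone leave open how far each bond has come, and bond orders speak to that question. Here bond orders are Wiberg bond orders in the IAO basis and charges are IAO charges, at B3LYP-D3(BJ)/def2-SVP. Charge passes between the partners in this step: partner B has given up 0.10 e of charge at the transition state, and partner A has taken up 0.10 e of charge at the transition state. The carbonyl oxygen carries -0.38 e on O3 at the reactant end of the path and -0.30 e on O3 at the transition state.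

How far has each bond travelled at the saddle point? B2-O3 has covered 66% of the way to its product bond order, C8-B2 has covered 33% of the way to its product bond order, and C7-C4 has covered 24% of the way to its product bond order. At the transition state, B2-O3 is further along than C8-B2, and at the transition state, B2-O3 is further along than C7-C4. Over the three bonds the calculation has a synchronicity of 0.70 at the transition state, and on average the three forming and breaking bonds stand at 41% of their change in bond order at the transition state. The blind forecast that the transition state would be early does not hold: the transition state is central.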